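`C[C:5](C)=[C:1]=O.Cl[C:3]#[CH:7]>>C[C:5]1(C)[C:1](=O)[CH:7]=[C:3]1Cl`

`C[C:5](C)=[C:1]=O.C[Si](C)(C)[C:3]#[CH:7]>>C[Si](C)(C)[C:3]1=[CH:7][C:1](=O)[C:5]1(C)C`

Each of the two reactions drawn here, read from left to right, is a [2+2] cycloaddition of a ketene with an alkyne to a cyclobutenone.

The one difference between the two drawings is the group on C3: a chlorine atom in the chloro member, and a trimethylsilyl group, attached through its silicon, in the trimethylsilyl member. The molecule that carries this group is a terminal alkyne, with C3 and C7 joined by a triple bond and a hydrogen on C7. The other molecule is the same in both reactions: dimethylketene, in which C1 is double-bonded to oxygen and to C5, and C5 bears two methyl groups. In both members two bonds form, C5-C3 and C1-C7, and no bond breaks as drawn. C5-C1 drops to a single bond, and C7-C3, a triple bond in the alkyne, is a double bond in the product. The changed group therefore stands directly on a reacting atom, C3, which is one end of the new bond C5-C3; the group's own atoms take part in neither new bond. Each product is a four-membered carbon ring that contains a ketone. In this ring, C1 holds the carbonyl oxygen, C5 the two methyl groups, C3 the changed group and C7 a hydrogen.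

The zero of both barriers is the separated molecules; each structure is optimised at B3LYP-D3(BJ)/def2-SVP, and the harmonic frequencies are computed on it at the same level; all barriers here come from one level, B3LYP-D3(BJ)/def2-SVP, in the gas phase; two barriers that lie 1.0 kcal/mol or less apart count as too close to call; a free energy here means 298.15 K and an ideal gas at 1 atm for every molecule; two freely moving molecules have become one body at the saddle point, which trades translation and rotation for vibration, and the free energy counts this trade where the electronic energy does not.

In electronic energy one finds a barrier of 21.0 kcal/mol for the chloro member and of 16.9 kcal/mol for the trimethylsilyl member: the trimethylsilyl member has the lower barrier, by 4.1 kcal/mol.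

In free energy the barrier is 31.2 kcal/mol for the chloro member and 28.7 kcal/mol for the trimethylsilyl member; between the two lies a gap of 2.5 kcal/mol, the trimethylsilyl member being the lower.

From electronic energy to free energy the chloro member's barrier moves by +10.2 kcal/mol and the trimethylsilyl member's by +11.8 kcal/mol: the gap (the trimethylsilyl member's barrier less the chloro member's) goes from -4.1 kcal/mol to -2.5 kcal/mol and so moves by 1.6 kcal/mol.

Across 60 counted pairs of 53 reactions in this class, the same change of the kind of energy moves a barrier by 11.6 kcal/mol in the median and a pair's gap by 0.9 kcal/mol, sizes without sign; eight of ten gaps move by 1.9 kcal/mol or less; 50 of the pairs have a gap that is called in electronic energy: in free energy the order is kept in 44 of these, turned round in none and too close to call in 6; the count takes in this pair too.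

For a further pair of this class, the gap in electronic energy carries over to free energy as it is, within 1.9 kcal/mol in eight cases of ten; against a gap's 0.9 kcal/mol, a barrier's own median move is 11.6 kcal/mol: twice as much or more; the 1.9 kcal/mol comes from the spread of the gaps' moves and says nothing of the error of the harmonic treatment.

The gap of this pair moves by 1.6 kcal/mol, which lies within the 1.9 kcal/mol that covers eight cases of ten; and the order stands: the lower barrier is the trimethylsilyl member's in electronic energy and in free energy.

How often such an estimate holds was counted on some computed cases of the class; for further cases it may hold less often.

Outside that comparison, on the same geometries, the more reliable ωB97M-V/def2-TZVP gives electronic barriers of 29.7 kcal/mol for the chloro member and 23.9 kcal/mol for the trimethylsilyl member.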